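At the reactant end of the path the two molecules stand as drawn on the left of this scheme: `Clc1cccc([C:4]#[N+:3][O-:6])c1.CO[C:1]#[CH:8]>>CO[c:1]1[c:4](-c2cccc(Cl)c2)[n:3][o:6][cH:8]1`.

As drawn, from left to right, this step is a 1,3-dipolar cycloaddition of a nitrile oxide to an alkyne.

Read the left side atom by atom. In the molecule with the chlorine, C4 carries a benzene ring, the chlorine sits on that ring, and C4 is joined by a triple bond to N3. N3 bears a formal positive charge and is singly bonded to O6, which bears a formal negative charge. In the other molecule, C1 carries a methoxy group through its oxygen, C8 carries one hydrogen, and a triple bond joins C1 and C8.

Now the right side. The drawn product holds a ring of five atoms, running C1, C4, N3, O6, C8 and back to C1. The methoxy group stays on C1, the chlorine-bearing benzene ring stays on C4, and the hydrogen stays on C8. Comparing the two sides, two bonds must form. C4-C1 forms between the carbon that carries the benzene ring and the carbon that carries the methoxy group. O6-C8 forms between the oxygen and the carbon that carries the hydrogen. The atom pairs N3-O6, C4-N3 and C1-C8 are bonded on both sides, all three as members of the new ring. The drawing shows no bond that breaks.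

Charges are IAO charges and bond orders are Wiberg bond orders in the IAO basis. Energies are given in electronic energy at B3LYP-D3(BJ)/def2-SVP in the gas phase and a barrier is counted from the complex of the two partners, unless something else is named. The path has a single stage.

Where does the transition state lie? The transition state is reached at 24% of the stretch of the path in which the bonds change.

How early or late is that saddle point? Early or late is judged here by the bond orders: on average the two forming bonds have come 20% of their way at the transition state (early under 40%, late over 60%), which makes it early; the place on the way, in per cent of the stretch, is a second measure.

How high does the path climb to reach it? The calculation gives a barrier of 18.5 kcal/mol at B3LYP-D3(BJ)/def2-SVP in the gas phase, in electronic energy, above the complex of the two partners. Beside it stands a barrier of 21.0 kcal/mol at ωB97M-V/def2-TZVP//B3LYP-D3(BJ)/def2-SVP in the gas phase, in electronic energy, above the complex of the two partners.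

Turn to the atoms C4 and C1, and to O6 and C8: how far apart do they stand just past the top of the climb? The point at 25% of the stretch of the path in which the bonds change has an electronic energy at B3LYP-D3(BJ)/def2-SVP in the gas phase of 18.4 kcal/mol above the complex of the two partners, with 2.22 Å for C4-C1 (bond order 0.27), 2.31 Å for O6-C8 (0.22).

And further down the path, how far apart do these same atoms stand? The point at 76% of that stretch has an energy of -31.2 kcal/mol, with 1.63 Å for C4-C1 (bond order 0.97), 1.78 Å for O6-C8 (0.83).

From the point at 76% of that stretch the energy has 46.6 kcal/mol yet to fall to the minimum at the product end of the path. The calculation finds a -77.8 kcal/mol reaction energy at B3LYP-D3(BJ)/def2-SVP in the gas phase, in electronic energy, between the minima at the two ends of the path.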